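The question is which bonds change in this step, between which labelled atoms, and what each side carries at those atoms. In `C[C:3](=O)[O:7]/[C:9](C)=[N:5]/c1ccc(Cl)cc1>>C[C:3](=O)[N:5](c1ccc(Cl)cc1)[C:9](C)=[O:7]`, a methyl group and a carbonyl oxygen sit on C3, a methyl group sits on C9, and a para-chlorophenyl group sits on N5. As drawn, from left to right, this step is a Mumm rearrangement. On the left stands one neutral molecule. C3 is a carbonyl carbon joined by a single bond to O7, and O7 is joined by a single bond to C9. C9 is joined to N5 by a double bond, and N5 has the aryl ring as its other neighbour. In this molecule, O7 and C9 form the link between C3 and N5. On the right stands an imide, an isomer of the reactant. N5 has three carbon neighbours: C3, C9 and a ring carbon of the aryl group, whose chlorine stands para to N5. C3 and C9 are both carbonyl carbons, each bearing a methyl group, and O7 is the carbonyl oxygen of C9. N5-C3 is the new bond, and O7-C3 is lost: C3 passes from O7 to N5, taking its methyl group and its carbonyl oxygen with it. C9-O7 rises to a double bond, and C9-N5 drops to a single bond. Both levels are run on one set of geometries, from B3LYP-D3(BJ)/def2-SVP; electronic energies in the gas phase are used throughout; by reaction energy is meant the difference between the reactant and the product, each at its lowest located minimum. From B3LYP-D3(BJ)/def2-SVP to ωB97M-V/def2-TZVP this step's reaction energy goes from -14.0 kcal/mol to -11.7 kcal/mol: the reaction energy shifts by +2.3 kcal/mol. Within the class, over 147 counted steps, the shift has its median at +2.3 kcal/mol; +1.5 kcal/mol to +3.1 kcal/mol holds eight of ten; this step, one of those counted, lies inside that span. With a further step of this class in hand, its reaction energy at B3LYP-D3(BJ)/def2-SVP plus 2.3 kcal/mol stands for the one at ωB97M-V/def2-TZVP, give or take 0.8 kcal/mol, as far as that span reaches from the median; it is the shift's spread that the margin measures: how near either level comes to the true value is another matter. Worked on this step, -14.0 kcal/mol plus 2.3 kcal/mol makes -11.7 kcal/mol: the value at ωB97M-V/def2-TZVP, to the tenth.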